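What can the drawn structures tell before any calculation is consulted? The reaction is `c1cccc2c1ccc(/[CH:3]=[CH:6]/C(N(C)CC(=O)NCc1ccncc1)=O)c2.o1[cH:9][cH:1][cH:5][cH:8]1>>C(NC(CN(C([C@H:6]1[C@H:9]2[CH:1]=[CH:5][C@@H:8]([C@@H:3]1c1cc3ccccc3cc1)O2)=O)C)=O)c1ccncc1`. The reaction is a Diels-Alder reaction.

On the alkene, C6 carries the amide carbonyl, and the nitrogen of that amide bears a methyl group and a chain that ends in a pyridine ring. C3 carries the naphthalene ring system. C8 and C9 are the furan carbons bonded to the ring oxygen, and C5 and C1 lie between them. C3-C8 and C6-C9 form. C6-C3 becomes a single bond, and C5-C1 gains double-bond character. In the product the ring oxygen bridges C8 and C9.

The two alkene carbons carry different groups, and a sceptic asks what has to be known. Are the two new bonds alike at the transition state? Which partner gives up charge? How high is the barrier, and where does the step finish? OrbMol v2 (a neural network potential) produced both energies and geometries. The potential stands in for ωB97M-V with def2-TZVPD. Geometries and energies both carry a correction from a small network trained on similar steps at the potential's target DFT level.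

Take the distances across the forming bonds. C3-C8 at the transition state, 2.04 Å, is shorter than C6-C9, 2.15 Å. A distance is one measure, and the bond orders are a second. GFN2-xTB gave the Wiberg bond orders and the charges. The transition state has C3-C8 with a bond order of 0.41 in the transition state and C6-C9 with a bond order of 0.35.

What of the bonds drawn in the reactants? The alkene bond appears as C6-C3 with a bond order of 1.38 at the saddle. The furan ring has C8-C5 with a bond order of 1.29, C5-C1 with a bond order of 1.57 and C1-C9 with a bond order of 1.30.

Which way does charge move between the partners? The furan has given up electron density at the transition state, and the substrate has taken up electron density at the transition state.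

And the new bonds in the product? They appear as C3-C8 at 1.56 Å at the product end and C6-C9 at 1.57 Å at the path's end.

Energies need their terms stated. For this step, barriers count from the separate molecules, as gas-phase electronic energy.

How high is the climb? The calculation finds an 18.8 kcal/mol barrier. Where does the step finish? It comes out with a -10.5 kcal/mol reaction energy, between the separated, relaxed molecules of both sides. The path was followed from a single starting conformer. The carbonyl group on the alkene lies under the diene (endo), and the other approach is not told here.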